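The labelled reaction `C[C@:9]1([CH:5]=O)[CH:4]=[CH:1][CH:7]=[C:2]1c1ccc([N+](=O)[O-])cc1>>C[C:9]1=[CH:4][CH:1]=[CH:7][C@@:2]1(c1ccc([N+](=O)[O-])cc1)[CH:5]=O` shows which groups sit on and next to the reacting atoms. The step drawn here, read from left to right, is a [1,5]-sigmatropic shift of an acyl group around a cyclopentadiene ring. The reactant `C[C@:9]1([CH:5]=O)[CH:4]=[CH:1][CH:7]=[C:2]1c1ccc([N+](=O)[O-])cc1` has a five-membered carbon ring made up of C9, C4, C1, C7 and C2. C9 is the one saturated ring carbon and a stereocentre: beyond its ring neighbours C4 and C2, it bears a methyl group and a formyl group, whose carbon is C5. C2, the ring neighbour of C9 on the other side from C4, carries no hydrogen; it bears a para-nitrophenyl group, with the nitro group drawn as positive nitrogen and one negative oxygen. C4, C1 and C7 each carry one hydrogen. The ring double bonds of the reactant are C1-C4 and C2-C7, and they are joined through the single bond C1-C7. The formyl carbon C5 carries its hydrogen and its oxygen through the step unchanged, and it changes only its partner in the ring: C5-C9 breaks and C5-C2 forms in the same step. One bond thus forms and one breaks as the formyl group moves between neighbouring ring atoms. In the ring, C9-C4 rises to a double bond and C7-C1 rises to a double bond, while C2-C7 drops to a single bond and C1-C4 drops to a single bond. In the product `C[C:9]1=[CH:4][CH:1]=[CH:7][C@:2]1([CH:5]=O)c1ccc([N+](=O)[O-])cc1` the saturated stereocentre is C2, which bears the formyl and para-nitrophenyl groups, and C9 is a doubly bonded ring carbon bearing the methyl group. Counted from the reactant at its lowest located minimum: electronic energies, gas phase, geometries from B3LYP-D3(BJ)/def2-SVP throughout. The barrier of this step: 17.5 kcal/mol at B3LYP-D3(BJ)/def2-SVP; 17.1 kcal/mol at B3LYP-D3(BJ)/def2-TZVP; the move, -0.4 kcal/mol. Among the 60 steps of its class computed alike the median move is +0.3 kcal/mol; between -0.4 kcal/mol and +1.1 kcal/mol lie eight of ten: this step lies at the lower edge of that span. The class's median move, +0.3 kcal/mol, is small: what counts on a next step of this class computed alike is the allowance: the barrier at B3LYP-D3(BJ)/def2-SVP with the median added came within 0.8 kcal/mol of the barrier at B3LYP-D3(BJ)/def2-TZVP in eight of ten or more of these steps. On this step itself 17.5 kcal/mol with the median added gives 17.8 kcal/mol, 0.7 kcal/mol from the 17.1 kcal/mol at B3LYP-D3(BJ)/def2-TZVP: within that allowance.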